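Notes to self on one step, `[C@H]12[C@H]3[NH:6][C@H:1]3[C@H:8]1[CH2:5]2>>C1([C@H]2[N:6]=[CH:1]2)[CH:5]=[CH:8]1.[H][H]`. Start with what sits around the reacting atoms in the reactant `[CH2:5]1[C@@H]2[C@H:8]1[C@@H:1]1[NH:6][C@H]21`. N6 is the nitrogen of a three-membered ring and carries H6. C1 is one of the two carbons of that ring and is also bonded to C8. C8 is bonded to C5, and both belong to a carbon three-membered ring. C5 is the methylene carbon of that ring, and H5 is one of its hydrogens. The middle of the molecule is a four-membered ring that shares an edge with each of the small rings, and C8-C1 is one of its bonds.

Now the products, `[CH:8]1=[CH:5]C1[C@@H]1[CH:1]=[N:6]1` and `[H][H]`. C5-H5 breaks and N6-H6 breaks, and the two hydrogens leave as a pair when H5-H6 forms. C8-C1 breaks, so the four-membered ring opens and the two small rings stay joined by a single link. C5-C8 rises to a double bond and N6-C1 rises to a double bond. At the saddle point the reacting atoms H5, C5, C8, C1, N6 and H6 form a ring of six atoms.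

The saddle point and the minima on both sides were optimised at B3LYP-D3(BJ)/def2-SVP, and the other levels are single points on those geometries. Open questions for these notes: how high is the barrier at the level of the geometry, what does each of the other levels give, and how much does the number move from level to level?

Convention before any number: energies are given in electronic energy at B3LYP-D3(BJ)/def2-SVP in the gas phase, unless something else is named, and a barrier is counted from the minimum at the reactant end of the path.

For the climb to the saddle point, on the geometries optimised at B3LYP-D3(BJ)/def2-SVP, the saddle point's and those of the minima on both sides, the barrier in electronic energy above the minimum at the reactant end of the path in the gas phase comes to 80.9 kcal/mol at B3LYP/def2-SVP, 88.4 kcal/mol at ωB97M-V/def2-TZVP and 79.5 kcal/mol at B3LYP-D3(BJ)/def2-SVP.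

The reaction energies get a paragraph of their own. The calculation gives a reaction energy of 46.2 kcal/mol in electronic energy between the minima at the two ends of the path at B3LYP-D3(BJ)/def2-SVP in the gas phase. Next, the calculation gives a reaction energy of 45.3 kcal/mol in electronic energy between the minima at the two ends of the path at B3LYP/def2-SVP//B3LYP-D3(BJ)/def2-SVP in the gas phase. With the other functional it gives a reaction energy of 47.5 kcal/mol in electronic energy between the minima at the two ends of the path at ωB97M-V/def2-TZVP//B3LYP-D3(BJ)/def2-SVP in the gas phase.

Now the shifts of the barrier, in the same order of levels. According to the calculation, going from B3LYP-D3(BJ)/def2-SVP to B3LYP/def2-SVP//B3LYP-D3(BJ)/def2-SVP, in electronic energy in the gas phase, raises the barrier, counted from the minimum at the reactant end of the path, by 1.5 kcal/mol. For the other functional, going from B3LYP-D3(BJ)/def2-SVP to ωB97M-V/def2-TZVP//B3LYP-D3(BJ)/def2-SVP, in electronic energy in the gas phase, raises the barrier, counted from the minimum at the reactant end of the path, by 8.9 kcal/mol.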